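How high is the barrier of this step, and how long are the changing bonds at the transition state?

Let us begin with what the forecaster had. It saw the structures and the bonds that change, and it saw none of the calculation's numbers. The reaction as drawn is `c1(C([O-])=O)ccc(CC)[n+]([O-:4])c1N.c1cc(ccc1[CH2:5][Br:6])F>>c1(CC)ccc(C(=O)[O-])c(N)[n+]1[O:4][CH2:5]c1ccc(cc1)F.[Br-:6]`. In kind, the step is a halide displacement at carbon by an anion.

In the substrate, O4 is bonded to the ring nitrogen, which carries a formal positive charge, and O4 itself carries a formal negative charge. A carboxylate, an amino group and an ethyl group stand on the same ring. In the fluorobenzyl bromide, C5 carries Br6. O4-C5 forms and C5-Br6 breaks.

The forecaster pictured a direct backside attack of O4 on C5. It reasoned that the net negative charge and the amino group should enrich O4 in electrons. The forecaster judged the oxygen a fairly weak nucleophile all the same. It thought the lone pairs were held by the adjacent positive nitrogen and perhaps by the neighbouring amino group. It expected negative charge to gather on bromine and the ring to become more cationic. It reasoned that the ring between the two negative centres should offset part of that separation. It expected a barrier above that of a true free anion and below that of a neutral oxide. It also expected a somewhat loose transition state with C5-Br6 clearly stretched. The forecaster reasoned that a modest nucleophile and a step not strongly downhill should leave O4-C5 long at the transition state, but this runs the Hammond postulate backwards, since a less downhill step points to a later transition state with a shorter forming bond.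

Now to the calculation. The source of the energies and coordinates is OrbMol v2, a neural network potential. For what comes next, the zero is the complex of the two partners, with gas-phase electronic energy, unless noted. The calculation arrives at an 18.1 kcal/mol barrier. The blind guess of 17.0 kcal/mol for the barrier lies 1.1 kcal/mol under the calculated value. The path started from one starting conformer.

Next comes the geometry of the saddle point. GFN2-xTB provided charges and Wiberg bond orders. The saddle point has O4-C5 with a bond order of 0.33 at the transition state and C5-Br6 with a bond order of 0.45. The atoms around C5 show an angle O4-C5-Br6 of 162° at the saddle.

Now the lengths, with the calculation giving C5-Br6 measuring 1.98 Å at the path's start and the optimised saddle point showing C5-Br6 measuring 2.51 Å in the transition structure. The forecast of 2.38 Å for C5-Br6 is 0.13 Å shorter than the calculated value. The other changing bond appears with O4-C5 of length 1.47 Å at the product end of the path and O4-C5 measuring 2.03 Å at the saddle point. The forecast of 2.02 Å for O4-C5 is 0.01 Å shorter than the calculated value. The potential imitates ωB97M-V with def2-TZVPD.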